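As drawn in `CC/[N:6]=[N+:2](\C)[N-:9]C(C)=O.C[CH:5]=[CH2:7]>>CC[N:6]1[N:2](C)[N:9](C(C)=O)[CH2:7][C@@H:5]1C`, an ethyl group sits on N6, a methyl group on N2 and an acetyl group on N9 of the azimine `CC/[N:6]=[N+:2](\C)[N-:9]C(C)=O`, while a methyl group sits on C5 of the alkene `[CH2:7]=[CH:5]C` and C7 is its methylene end. The step drawn here, read from left to right, is a 1,3-dipolar cycloaddition of an azimine to an alkene. In the azimine, N2 stands between N6 and N9, carrying the formal positive charge, and N9 carries the formal negative charge. The carbonyl carbon of the acetyl group is bonded directly to N9. Two bonds form. The new bond N6-C5 joins the ethyl-bearing nitrogen to the methyl-bearing carbon, and the new bond N9-C7 joins the acetyl-bearing nitrogen to the methylene end. N6-N2 drops to a single bond, and C5-C7 drops to a single bond. The product `CC[N:6]1[C@@H:5](C)[CH2:7][N:9](C(C)=O)[N:2]1C` contains a five-membered ring of three nitrogens and two carbons, and its N2 and N9 carry no formal charge. C5 is a stereocentre in the product, bearing a methyl group and a hydrogen. Every barrier is taken from the separated molecules; a solvent model enters by single points alone, on the geometries optimised in the gas phase; every barrier here is an electronic energy at B3LYP-D3(BJ)/def2-SVP. The path computed for this step runs through the endo saddle point. This step has a barrier of 11.1 kcal/mol in a conductor-like polarizable continuum model of acetonitrile and one of 10.7 kcal/mol in the SMD (solvation model based on density) continuum model of acetonitrile; that makes a shift of -0.4 kcal/mol. Taking the 224 counted steps of the class together, the median shift of the barrier is -0.7 kcal/mol; eight of ten lie between -1.2 kcal/mol and -0.3 kcal/mol; this step is one of the counted; it lies within that span. Turning to a further step of this class, the class's rule gives that step's barrier in the SMD model of acetonitrile as the one in the conductor-like model of acetonitrile less 0.7 kcal/mol; the margin that goes with the estimate is 0.5 kcal/mol, the span's greatest distance from the median; the margin is on the shift alone, not on how true either model is; the margin of this class is larger than half of its median shift (0.5 kcal/mol against 0.7 kcal/mol): in eight of ten counted steps the barrier shifts the same way, by -1.2 kcal/mol at one end and -0.3 kcal/mol at the other. For the step at hand, 11.1 kcal/mol less 0.7 kcal/mol gives 10.4 kcal/mol; the barrier computed in the SMD model of acetonitrile is 10.7 kcal/mol, and that leaves 0.3 kcal/mol, inside the margin; had nothing been taken off, 0.4 kcal/mol would lie between the two. On the same geometries the more reliable ωB97M-V/def2-TZVP puts this step's gas-phase barrier 7.6 kcal/mol higher than B3LYP-D3(BJ)/def2-SVP does.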